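How do the two hydrogens get across when this pair of molecules reacts?

Good question, and the drawing is the place to start: `C1CC1[NH2+:7][BH3-:6].Fc1ccccc1[N:3]=[CH2:2]>>C1CC1[NH:7][BH2:6].Fc1ccccc1[NH:3][CH3:2]`. On the left, N7 carries a cyclopropyl group, the hydrogen H7 and the boron atom B6, and B6 in turn carries H6. N7 bears a formal plus charge and B6 a formal minus charge. In the partner, C2 is a methylene end joined by a double bond to N3, and N3 stands on a benzene ring with a fluorine on the neighbouring ring carbon. As drawn, from left to right, this step is a transfer of two hydrogens from an amine borane to an imine. Here is where each hydrogen goes: H7 leaves N7 and ends on N3, while H6 leaves B6 and ends on C2. So two bonds form, H7-N3 and H6-C2, and two break, H7-N7 and B6-H6. C2-N3 drops to a single bond. On the right, N7 and B6 have lost their formal charges, and N3 and C2 each carry one of the two hydrogens.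

The drawing leaves open how high the path climbs and how the four bonds move against one another. For that we walk along it with the calculation. Two conventions come with the numbers. Unless the sentence names something else, read every energy as electronic energy at B3LYP-D3(BJ)/def2-SVP in the gas phase and every barrier as measured from the complex of the two partners. Likewise, the bond orders are of Wiberg's kind, in the IAO basis and the charges are IAO charges.

Walking from the reactant end, keep your eyes on H7 and H6 and on the four bonds around them: the point at 25% of the stretch of the path in which the bonds change has an electronic energy at B3LYP-D3(BJ)/def2-SVP in the gas phase of 10.0 kcal/mol above the complex of the two partners, with 1.67 Å for H7-N3 (bond order 0.14), 1.76 Å for H6-C2 (0.16), 1.06 Å for H7-N7 (0.74), 1.25 Å for B6-H6 (0.79).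

Where does the transition state lie? The transition state is reached at 46% of the stretch of the path in which the bonds change. How high is it? The path has a barrier of 12.5 kcal/mol above the complex of the two partners, in electronic energy at B3LYP-D3(BJ)/def2-SVP in the gas phase. Right beside it stands a barrier of 18.0 kcal/mol above the complex of the two partners, in electronic energy at ωB97M-V/def2-TZVP//B3LYP-D3(BJ)/def2-SVP in the gas phase.

How far have the four bonds come at that point? Early or late is judged here by the bond orders: on average the four forming and breaking bonds have come 34% of their way at the transition state (early under 40%, late over 60%), which makes it early; the place on the way, in per cent of the stretch, is a second measure. Which of the two new bonds has come further there, H7-N3 or H6-C2? At the transition state, H7-N3 is less advanced than H6-C2. And of the two bonds that break, which has come further, B6-H6 or H7-N7? At the transition state, B6-H6 is further along than H7-N7.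

Now stay with H7 alone, which moves from N7 to N3. Do H7-N7 and H7-N3 change together or one after the other? Along the path H7-N3 and H7-N7 change together. In the calculation, H7-N3 is half changed at 57% of the stretch of the path in which the bonds change, and H7-N7 is half changed at 57% of that stretch.

Now look at H7-N7 and B6-H6 once more, beside the new bonds H7-N3 and H6-C2: the point at 96% of the stretch of the path in which the bonds change has an electronic energy at B3LYP-D3(BJ)/def2-SVP in the gas phase of 17.8 kcal/mol below the complex of the two partners, with 1.01 Å for H7-N3 (bond order 0.84), 1.11 Å for H6-C2 (0.87), 1.89 Å for H7-N7 (0.05), 1.87 Å for B6-H6 (0.07). From the point at 96% of that stretch the energy has 12.0 kcal/mol yet to fall to the minimum at the product end of the path. The step has a -29.8 kcal/mol reaction energy between the minima at the two ends of the path, in electronic energy at B3LYP-D3(BJ)/def2-SVP in the gas phase.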